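The question is how high the barrier of the step below stands, and how that number depends on the kind of energy and on the starting point of the count.

The reaction as drawn is `CC(C)Oc1ccccc1-[c:8]1[n:5][n:4][n:1](C)[n:7]1>>CC(C)Oc1ccccc1[C:8]#[N+:7][N-:1]C.[N:5]#[N:4]`. C8 carries a phenyl ring with an isopropoxy group in the ortho position, and N1 carries the methyl group. The five-membered ring joins C8 to N5 and N7, and N1 to N4 and N7, so N7 stands between C8 and N1. Two bonds break, C8-N5 and N1-N4. N4 and N5 leave as dinitrogen, and C8, N7 and N1 remain as a chain with a triple bond between C8 and N7, a formal positive charge on N7 and a formal negative charge on N1. The step drawn here, read from left to right, is a loss of dinitrogen from a 2,5-disubstituted tetrazole to a nitrile imine.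

The forecaster reasoned that both breaking bonds were strong and that the ring was aromatic. It reasoned that the gain from the dinitrogen triple bond would arrive only after both bonds were largely gone. The forecaster judged the product dipole to be a high-energy, charge-separated species. The forecaster expected the aryl group to help slightly by conjugating with the developing triple bond. The forecaster concluded that the reaction should be uphill, since an aromatic ring and two strong bonds would be traded for one new pi bond in dinitrogen and partial pi bonding in the dipole.

Barriers are counted from the reactant at its lowest located minimum; unless something else is named they are given in electronic energy, in the gas phase, at ωB97M-V/def2-TZVP//B3LYP-D3(BJ)/def2-SVP. The calculation gives a barrier of 48.9 kcal/mol in electronic energy above the reactant at its lowest located minimum at ωB97M-V/def2-TZVP//B3LYP-D3(BJ)/def2-SVP in the gas phase. The blind forecast of 39.0 kcal/mol for the barrier in electronic energy above the reactant at its lowest located minimum at ωB97M-V/def2-TZVP//B3LYP-D3(BJ)/def2-SVP in the gas phase came out 9.9 kcal/mol too low.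

Zero-point energy is the vibrational energy that a molecule retains even at absolute zero. With this term included, the saddle point stands at a barrier of 45.3 kcal/mol in electronic energy with zero-point energy above the reactant at its lowest located minimum at ωB97M-V/def2-TZVP//B3LYP-D3(BJ)/def2-SVP in the gas phase. The next kind of energy brings a barrier of 45.9 kcal/mol in enthalpy above the reactant at its lowest located minimum at ωB97M-V/def2-TZVP//B3LYP-D3(BJ)/def2-SVP in the gas phase. Free energy comes out as a barrier of 44.7 kcal/mol in free energy (harmonic, 1 atm) above the reactant at its lowest located minimum at ωB97M-V/def2-TZVP//B3LYP-D3(BJ)/def2-SVP in the gas phase. Treating the low modes after Grimme yields a barrier of 44.8 kcal/mol in free energy (low modes after Grimme, 1 atm) above the reactant at its lowest located minimum at ωB97M-V/def2-TZVP//B3LYP-D3(BJ)/def2-SVP in the gas phase. The other standard state has a barrier of 44.7 kcal/mol in free energy (harmonic, 1 M) above the reactant at its lowest located minimum at ωB97M-V/def2-TZVP//B3LYP-D3(BJ)/def2-SVP in the gas phase. With the low modes treated after Grimme, that standard state has a barrier of 44.8 kcal/mol in free energy (low modes after Grimme, 1 M) above the reactant at its lowest located minimum at ωB97M-V/def2-TZVP//B3LYP-D3(BJ)/def2-SVP in the gas phase.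

The minimum at the reactant end of the path is a starting point of its own, and from it the count gives a barrier of 48.9 kcal/mol in electronic energy above the minimum at the reactant end of the path at ωB97M-V/def2-TZVP//B3LYP-D3(BJ)/def2-SVP in the gas phase.

The step leads to dinitrogen and the dipole. The path ends with a reaction energy of 21.8 kcal/mol in electronic energy between the minima at the two ends of the path at ωB97M-V/def2-TZVP//B3LYP-D3(BJ)/def2-SVP in the gas phase. A second level gives a reaction energy of 20.4 kcal/mol in electronic energy between the minima at the two ends of the path at B3LYP-D3(BJ)/def2-SVP in the gas phase. The separated products show a reaction energy of 23.4 kcal/mol in electronic energy between the separate, relaxed molecules of the two sides at ωB97M-V/def2-TZVP//B3LYP-D3(BJ)/def2-SVP in the gas phase. The blind forecast of 22.0 kcal/mol for the reaction energy in electronic energy between the separate, relaxed molecules of the two sides at ωB97M-V/def2-TZVP//B3LYP-D3(BJ)/def2-SVP in the gas phase came out 1.4 kcal/mol too low, which counts as a hit.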